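`CC(C)[C@@:2]1(C)[C:4](C)=[CH:6][C:8]1=O`

A: C2 carries a methyl group and an isopropyl group, C4 next to it carries a second methyl group, C6 carries one hydrogen, and C8 is a carbonyl carbon.

B: How are those atoms joined?

A: The ring of the reactant has four members. C2 is bonded to C4 and to C8, C4 is double-bonded to C6, and C6 is bonded to C8. The step as drawn runs `CC(C)[C@@:2]1(C)[C:4](C)=[CH:6][C:8]1=O>>CC(C)/[C:2](C)=[C:4](/C)[CH:6]=[C:8]=O`.

B: What kind of step is that?

A: The step drawn here, read from left to right, is an electrocyclic ring opening of a cyclobutenone to a vinylketene.

B: Which bonds does the drawing ask for?

A: C8-C2 breaks. C4-C2 rises to a double bond, C8-C6 rises to a double bond, and C6-C4 drops to a single bond. The ring is gone on the right-hand side, and an open chain runs from C2 through C4 and C6 to C8 and its oxygen.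

B: And what stays untouched?

A: The methyl groups and the isopropyl group are drawn the same on both sides, and so is the carbon-oxygen double bond.

B: Before any number, what would one expect from the structures alone?

A: The forecaster pictured one process in which the stretching of C8-C2 and the reorganisation of the electrons would run concertedly, so it expected one stage. The forecaster thought that the two alkyl groups on C2 would stabilise partial positive character at that terminus. It also thought that they would raise the reactant slightly in energy. Both effects should lower the barrier somewhat relative to an unsubstituted ring. The forecaster expected a barrier in the range that it thought normal for ring openings of this kind.

B: And the position of the transition state?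

A: The forecaster judged that the gain in conjugation in the open chain would be small and that the reaction would be close to thermoneutral. The forecaster concluded that the transition state would be central.

B: Then on to the calculation. What do its energies refer to?

A: Barriers are counted from the minimum at the reactant end of the path; unless something else is named they are given in electronic energy, in the gas phase, at B3LYP-D3(BJ)/def2-SVP. By bond order is meant the Wiberg bond order in the IAO basis.

B: Which part of the molecule is worth following along the path?

A: The ring bond between C8 and C2, the one bond that breaks. 24% into the stretch of the path in which the bonds change, the electronic energy at B3LYP-D3(BJ)/def2-SVP in the gas phase stands at 20.0 kcal/mol above the minimum at the reactant end of the path; C8-C2 is 1.81 Å long (bond order 0.75).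

B: How far along that stretch does the saddle point come?

A: The transition state comes at 56% of the stretch of the path in which the bonds change.

B: And how high does it stand?

A: The calculation gives a barrier of 29.3 kcal/mol in electronic energy above the minimum at the reactant end of the path at B3LYP-D3(BJ)/def2-SVP in the gas phase. Beside it stands a barrier of 32.5 kcal/mol in electronic energy above the minimum at the reactant end of the path at ωB97M-V/def2-TZVP//B3LYP-D3(BJ)/def2-SVP in the gas phase.

B: So what became of the forecast?

A: Taking the height, the blind forecast of 28.0 kcal/mol for the barrier in electronic energy above the minimum at the reactant end of the path at B3LYP-D3(BJ)/def2-SVP in the gas phase came out 1.3 kcal/mol too low, which counts as a hit. The blind forecast that the transition state would be central does not hold: judged by how far the bond changes have come, the transition state is late. Regarding the profile, the forecast that the path would run in one stage holds: the path runs in one stage.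

B: What does the same ring bond look like beyond the saddle point?

A: 77% into the stretch of the path in which the bonds change, the electronic energy at B3LYP-D3(BJ)/def2-SVP in the gas phase stands at 25.6 kcal/mol above the minimum at the reactant end of the path; C8-C2 is 2.39 Å long (bond order 0.18).

B: And the energy from there on?

A: The point at 77% of that stretch is not the path's end: its energy stands 23.0 kcal/mol above the minimum at the product end of the path. The step has a reaction energy in electronic energy between the minima at the two ends of the path at B3LYP-D3(BJ)/def2-SVP in the gas phase that comes to 2.6 kcal/mol.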